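`C[C@@H:2]([CH:8]=[CH2:5])[O:1][C:4](C(Cl)(Cl)Cl)=[NH:7]`

The bond N7-C5 has to form and the bond O1-C2 has to break in `C[C@@H:2]([CH:8]=[CH2:5])[O:1][C:4](C(Cl)(Cl)Cl)=[NH:7]>>C/[CH:2]=[CH:8]\[CH2:5][NH:7][C:4](C(Cl)(Cl)Cl)=[O:1]`: what else changes among the labelled atoms, and how high is the barrier of this step?

As drawn, from left to right, this step is a [3,3]-sigmatropic rearrangement of an allylic imidate to an amide (the Overman type).

The reactant holds the reacting atoms as an open chain of six, running N7, C4, O1, C2, C8, C5. C4 is the imidate carbon: it carries the trichloromethyl group, a double bond to N7 and a single bond to O1. N7 carries one hydrogen. O1 links C4 to C2. C2 is a stereocentre with four different partners: a methyl group, one hydrogen, O1 and C8. C8 bears one hydrogen and a double bond to C5, and C5 is a methylene end with two hydrogens.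

O1-C2 breaks and N7-C5 forms, so the two ends of the chain are joined and its middle comes apart. C4-O1 rises to a double bond, and N7-C4 drops to a single bond. C2-C8 rises to a double bond, and C8-C5 drops to a single bond. The trichloromethyl group and the methyl group keep their places on C4 and C2. At the saddle point the six reacting atoms form a ring, and its shape is a chair.

In the product C4 is a carbonyl carbon bearing O1, the trichloromethyl group and N7, N7 bears C5 and one hydrogen, and C5 is a methylene carbon. The new alkene is drawn Z, with the methyl group on C2 and C5 on C8, and C2 is no longer a stereocentre.

Counted from the reactant at its lowest located minimum: electronic energies, gas phase, geometries from B3LYP-D3(BJ)/def2-SVP throughout.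

-3.8 kcal/mol: by so much this step's barrier moves from B3LYP/def2-SVP, 34.8 kcal/mol, to B3LYP-D3(BJ)/def2-SVP, 31.0 kcal/mol.

That move has a median of -3.4 kcal/mol in its class (85 steps computed alike) and runs from -5.6 kcal/mol to -2.1 kcal/mol in eight of ten: this step lies inside that span.

What to allow for on a next step of this class computed alike: 2.2 kcal/mol around the barrier at B3LYP/def2-SVP with the class's median added, as in eight of ten or more of these steps.

For this step too the sum came within the allowance: 31.4 kcal/mol, 0.4 kcal/mol from its barrier at B3LYP-D3(BJ)/def2-SVP; taken as it is, the barrier at B3LYP/def2-SVP misses that at B3LYP-D3(BJ)/def2-SVP by 3.8 kcal/mol; this step is one of the 85 steps counted.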